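Which bonds have to be made and broken in `FC(F)(F)[C:1](=[NH:2])[O:5][CH2:4]/[CH:7]=[CH:3]\c1cccnc1>>FC(F)(F)[C:1]([NH:2][C@H:3](c1cccnc1)[CH:7]=[CH2:4])=[O:5]`, and what else changes between the two structures?

The bond N2-C3 has to be made and the bond O5-C4 has to be broken.

As drawn, from left to right, this step is a [3,3]-sigmatropic rearrangement of an allylic imidate to an amide (the Overman type).

Start with the reactant. C1 carries a trifluoromethyl group, and it stands between two heteroatoms: a double bond joins it to N2, which holds one hydrogen, and a single bond joins it to O5. From O5 a chain runs to C4, a methylene carbon, and then on to C7 and C3, which share a double bond. That double bond is drawn cis, with C4 and the pyridine ring on the same side. The pyridine ring hangs on C3 through a ring carbon that stands one carbon away from the ring nitrogen, and C3 and C7 each hold one hydrogen.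

Now the remaining changes. C1-O5 rises to a double bond and N2-C1 drops to a single bond, and C1 is then the carbonyl carbon of the amide. At the other end of the chain, C4-C7 rises to a double bond and C7-C3 drops to a single bond. C4 is now the terminal methylene of a vinyl group whose other carbon is C7. C3 holds four different partners in the product: N2, C7, the pyridine ring and one hydrogen, and this stereocentre is drawn with one configuration.

Every structure stays as optimised in the gas phase; a solvent model changes the energy alone; one level serves throughout, B3LYP-D3(BJ)/def2-SVP, and the energies are electronic; a barrier is counted from the reactant at its lowest located minimum. The transition state computed for this step is a chair.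

From the gas phase to a conductor-like polarizable continuum model of acetonitrile this step's barrier goes from 33.8 kcal/mol to 30.5 kcal/mol: the change of medium shifts the barrier by -3.3 kcal/mol.

Taking the 395 counted steps of the class together, the shifts centre on a median of -1.9 kcal/mol, with eight of ten inside -3.3 kcal/mol to -0.4 kcal/mol; this step is one of the counted; it lies at the lower edge of that span.

As for a further step of this class, the barrier in the gas phase less 1.9 kcal/mol serves as the estimate of the one in the conductor-like model of acetonitrile, the margin being 1.5 kcal/mol, the span's greatest distance from the median; such a margin leaves the continuum model's own error aside; with 1.5 kcal/mol of margin on 1.9 kcal/mol, eight cases of ten share the sign of the shift, while its size runs from -3.3 kcal/mol to -0.4 kcal/mol.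

For the step at hand, 33.8 kcal/mol less 1.9 kcal/mol gives 31.9 kcal/mol, beside 30.5 kcal/mol computed in the conductor-like model of acetonitrile; the two lie 1.4 kcal/mol apart, inside the margin; had nothing been taken off, 3.3 kcal/mol would lie between the two.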